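The structures in `C1CC1[N+:3](=[CH2:9])[O-:6].c1ccc(C[C:4]#[CH:1])nc1>>c1ccc(C[C:4]2=[CH:1][O:6][N:3](C3CC3)[CH2:9]2)nc1` place a cyclopropyl group on N3, the nitrogen with the formal positive charge. N3 is bonded to both reacting ends of this partner: C9, a methylene end, and O6, the oxygen with the formal negative charge. In the other partner, C1 is the terminal alkyne carbon and bears a hydrogen atom. C4 carries a methylene group, which links it to a pyridine ring at the carbon next to the ring nitrogen.

As drawn, from left to right, this step is a 1,3-dipolar cycloaddition of a nitrone to an alkyne.

C9-C4 and O6-C1 are the two bonds that form, and C9-N3 drops to a single bond. C4-C1 is drawn triple on the left and double on the right. At the saddle point, C9, N3, O6, C1 and C4 make up a ring of five reacting atoms. The saddle point and the minima on both sides were optimised at B3LYP-D3(BJ)/def2-SVP; the two further levels in this discussion are single points on those geometries. How high does the barrier stand at each level, what reaction energy goes with it, and how far does each single-point value lie from the value at the geometry's own level? The discussion concerns this one saddle point and these three levels alone.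

The setting, unless another is named: electronic energy, B3LYP-D3(BJ)/def2-SVP, the gas phase, with a barrier measured from the separated molecules. The step has an 8.4 kcal/mol barrier in electronic energy above the separated molecules at B3LYP-D3(BJ)/def2-SVP in the gas phase. The first of the single points carries a 17.6 kcal/mol barrier in electronic energy above the separated molecules at B3LYP/6-31G(d)//B3LYP-D3(BJ)/def2-SVP in the gas phase. The second comes out with a 10.7 kcal/mol barrier in electronic energy above the separated molecules at ωB97X-D/def2-SVP//B3LYP-D3(BJ)/def2-SVP in the gas phase.

Now the reaction energies, taken in the same order. The optimised structures yield a -49.5 kcal/mol reaction energy in electronic energy between the separate, relaxed molecules of the two sides at B3LYP-D3(BJ)/def2-SVP in the gas phase. The first single point gives a -45.4 kcal/mol reaction energy in electronic energy between the separate, relaxed molecules of the two sides at B3LYP/6-31G(d)//B3LYP-D3(BJ)/def2-SVP in the gas phase. The second arrives at a -54.7 kcal/mol reaction energy in electronic energy between the separate, relaxed molecules of the two sides at ωB97X-D/def2-SVP//B3LYP-D3(BJ)/def2-SVP in the gas phase.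

The gap between each single point and the geometry's own level remains to be stated, for the barrier. For the first, from B3LYP-D3(BJ)/def2-SVP to B3LYP/6-31G(d)//B3LYP-D3(BJ)/def2-SVP the barrier, counted from the separated molecules, rises by 9.2 kcal/mol; both barriers are in electronic energy in the gas phase. For the second, from B3LYP-D3(BJ)/def2-SVP to ωB97X-D/def2-SVP//B3LYP-D3(BJ)/def2-SVP the barrier, counted from the separated molecules, rises by 2.3 kcal/mol; both barriers are in electronic energy in the gas phase. Outside that comparison, ωB97M-V/def2-TZVP, which benchmarks usually find more accurate, gives this step a barrier of 14.0 kcal/mol and a reaction energy of -49.8 kcal/mol on the same geometries.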